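`O=[C:6]1[CH:3]=[C:9](F)[C@H:8]1Cl`

Study notes: one saddle point, and the several numbers that can be called its barrier.

Start with the drawn reactant. Fluorine sits on C9, and chlorine and a hydrogen sit on C8, the neighbour of C9. The carbonyl oxygen sits on C6, which is bonded to both C8 and C3. C3 carries a hydrogen. The ring has four members. Its carbon-carbon double bond joins C3 and C9.

The step as drawn: `O=[C:6]1[CH:3]=[C:9](F)[C@H:8]1Cl>>O=[C:6]=[CH:3]/[C:9](F)=[CH:8]/Cl`.

Reading across the arrow, C6-C8 breaks and the ring is gone. C6-C3 rises to a double bond, C9-C8 rises to a double bond, and C3-C9 drops to a single bond. As drawn, from left to right, this step is an electrocyclic ring opening of a cyclobutenone to a vinylketene.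

What do I still have to pin down? How high is the barrier? From which point is it counted? What happens to that number on the same geometries at other levels? And what happens with a continuum solvent around them?

Energies are given in electronic energy at ωB97M-V/def2-TZVP//B3LYP-D3(BJ)/def2-SVP in the gas phase, unless something else is named, and a barrier is counted from the reactant at its lowest located minimum. The ring opening has a barrier in electronic energy above the reactant at its lowest located minimum at ωB97M-V/def2-TZVP//B3LYP-D3(BJ)/def2-SVP in the gas phase that comes to 23.0 kcal/mol.

Now the starting point of the count. The path also has a barrier in electronic energy above the minimum at the reactant end of the path at ωB97M-V/def2-TZVP//B3LYP-D3(BJ)/def2-SVP in the gas phase that comes to 23.0 kcal/mol.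

Next, the level of theory, with the geometries kept. On the geometries optimised at B3LYP-D3(BJ)/def2-SVP, the saddle point's and those of the minima on both sides, the barrier in electronic energy above the reactant at its lowest located minimum in the gas phase comes to 19.8 kcal/mol at B3LYP-D3(BJ)/def2-SVP, 20.1 kcal/mol at B3LYP-D3(BJ)/6-31G(d), 24.1 kcal/mol at ωB97X-D/6-311+G(d,p) and 23.0 kcal/mol at ωB97M-V/def2-TZVP. For the first alternative, set against B3LYP-D3(BJ)/def2-SVP, B3LYP-D3(BJ)/6-31G(d)//B3LYP-D3(BJ)/def2-SVP moves the barrier, counted from the reactant at its lowest located minimum, by 0.3 kcal/mol, which counts as about the same, both in electronic energy in the gas phase. For the second, set against B3LYP-D3(BJ)/def2-SVP, ωB97X-D/6-311+G(d,p)//B3LYP-D3(BJ)/def2-SVP raises the barrier, counted from the reactant at its lowest located minimum, by 4.2 kcal/mol, both in electronic energy in the gas phase.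

The continuum media come last. For acetonitrile, going from the gas phase to a conductor-like polarizable continuum model of acetonitrile at B3LYP-D3(BJ)/def2-SVP, in electronic energy, raises the barrier, counted from the reactant at its lowest located minimum, by 1.7 kcal/mol. With its second model, going from the gas phase to the SMD (solvation model based on density) continuum model of acetonitrile at B3LYP-D3(BJ)/def2-SVP, in electronic energy, raises the barrier, counted from the reactant at its lowest located minimum, by 2.3 kcal/mol. Turning to toluene, going from the gas phase to a conductor-like polarizable continuum model of toluene at B3LYP-D3(BJ)/def2-SVP, in electronic energy, moves the barrier, counted from the reactant at its lowest located minimum, by 0.9 kcal/mol, which counts as about the same. With its second model, going from the gas phase to the SMD (solvation model based on density) continuum model of toluene at B3LYP-D3(BJ)/def2-SVP, in electronic energy, raises the barrier, counted from the reactant at its lowest located minimum, by 1.5 kcal/mol.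

Where does the step lead? The open chain `O=C=C/C(F)=C/Cl` stands at the far end of the path, with its carbon-carbon-oxygen unit at one end and chlorine at the other.

The step has a reaction energy in electronic energy between the minima at the two ends of the path at B3LYP-D3(BJ)/def2-SVP in the gas phase that comes to -2.2 kcal/mol.

It also has a reaction energy in electronic energy between the minima at the two ends of the path at ωB97M-V/def2-TZVP//B3LYP-D3(BJ)/def2-SVP in the gas phase that comes to -0.5 kcal/mol.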